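I begin with the drawing, and I take it as it stands: `C/[C:5](c1ccc(F)cc1)=[NH+:3]\c1c2c(-c3occc3)c(nnc2n[nH]1)-c1occc1.[cH:6]1cc[nH:1][c:2]1C.c1cc(ccc1)OP(Oc1ccccc1)(=O)[O-]>>[C@:5]([NH:3]c1c2c(nnc(c2-c2ccco2)-c2ccco2)n[nH]1)(c1ccc(F)cc1)(C)[C@H:6]1[C:2](=[NH+:1]C=C1)C.c1ccc(OP(Oc2ccccc2)([O-])=O)cc1`.

I look at C5 first. It carries a methyl group and a fluorophenyl ring, and it is double-bonded to N3. N3 carries one hydrogen and the formal positive charge, and it is joined to a fused ring system with two furan rings on it. Now the other partner. C6 is a ring carbon of the pyrrole and carries one hydrogen. Its neighbour C2 carries the methyl group, and C2 is bonded to N1, the ring nitrogen with its hydrogen. The diphenyl phosphate stands on both sides, unchanged as drawn.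

As drawn, the step is an addition of an indole or pyrrole to an iminium ion, with a phosphate beside both.

I list the changes. C5-C6 forms. No bond breaks as drawn. C5-N3 becomes a single bond. C6-C2 becomes single. C2-N1 rises to a double bond. The formal positive charge sits on N3 in the reactant and on N1 in the product.

I have my questions. How long is the new bond at the saddle point? How far has each of the other bonds changed there?

I take the length. The computed structure shows a C5-C6 distance of 1.96 Å in the transition state. The product has C5-C6 of length 1.58 Å in the path's last minimum.

Now the bonds themselves: bond orders are Wiberg's, by GFN2-xTB. Around C5, I find a bond order of 0.48 for C5-C6 at the saddle point and a bond order of 1.22 for C5-N3. Inside the pyrrole ring, I find a bond order of 1.19 for C6-C2 and a bond order of 1.45 for C2-N1.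

I turn to the energies. For these, gas-phase free energy (low modes treated after Grimme, 1 atm and 298 K) is meant, counted from the minimum at the start of the path, save where noted; in that minimum the molecules form one complex. The source of both geometries and energies is a neural network potential named OrbMol v2.

How high is the saddle point? The calculation shows a barrier of 24.8 kcal/mol. The path began from a single initial conformer.

And where does the step come out? I write down an 18.2 kcal/mol reaction energy between the minima at either end, with the products together as an ion pair. The potential mimics ωB97M-V/def2-TZVPD. To agree with DFT on similar steps, the energy of the saddle point was raised by four tenths of a kcal/mol.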